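`C1COC([C:6]([CH2:8][O:5][CH:3]=[CH2:4])=[CH2:9])O1`

C6 carries the cyclic acetal: the acetal carbon, the one that sits between the two ring oxygens, is bonded straight to C6. Two further carbons sit on C6, the methylene end C9, joined by a double bond, and the methylene C8, joined by a single bond and bearing O5. O5 carries the vinyl group, with its inner carbon C3 bonded to the oxygen and its methylene end C4 on the outside. C4, C8 and C9 each bear two hydrogens and C3 bears one, so the acetal is the one substituent on this chain of atoms. The acetal ring has five atoms, two oxygens and three carbons, and its two oxygens are linked on the far side by a two-carbon bridge. The starting material is `C=COCC(=C)C1OCCO1`, or with labels `C1COC([C:6]([CH2:8][O:5][CH:3]=[CH2:4])=[CH2:9])O1`.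

The whole change, in one step, is `C1COC([C:6]([CH2:8][O:5][CH:3]=[CH2:4])=[CH2:9])O1>>C1COC([C:6](=[CH2:8])[CH2:9][CH2:4][CH:3]=[O:5])O1`. C4-C9 forms and O5-C8 breaks. In the same step C3-O5 rises to a double bond, C8-C6 rises to a double bond, C4-C3 drops to a single bond and C6-C9 drops to a single bond. The atoms C3, C4, C9, C6, C8 and O5 make up a ring of six atoms at the transition state, in the shape of a boat.

The product is `C=C(CCC=O)C1OCCO1`, with labels `C1COC([C:6](=[CH2:8])[CH2:9][CH2:4][CH:3]=[O:5])O1`. The ether oxygen O5 is now the oxygen of an aldehyde at C3, which keeps its one hydrogen and ends the chain. The methylenes C4 and C9 link the aldehyde carbon to C6. C6 still holds the acetal, whose ring is untouched, and C8 is now the methylene end of the alkene. The starting material has no carbonyl group; the product holds an aldehyde and an acetal in the same molecule.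

As drawn, this reaction is a Claisen-type [3,3]-sigmatropic rearrangement of an allyl vinyl or allyl aryl ether, sulfide or amine; a card of that class is counted over 54 such reactions that we have computed ourselves, each with a path that joins its two ends; all of them are computed here along the path that passes through a boat-shaped saddle point, and start from a 5-substituted allyl vinyl ether. The level is ωB97M-V/def2-TZVP//B3LYP-D3(BJ)/def2-SVP in the gas phase, the energies are electronic, and a barrier counts from the minimum at the reactant end of the path. The card's median barrier is 35.9 kcal/mol, and eight of ten of its barriers lie between 33.5 kcal/mol and 37.6 kcal/mol. How far such an estimate carries, the members show: left out in turn and given the median of the others, they are missed by 1.3 kcal/mol on the mean; for 83% of them the estimate lies within two kcal/mol. For this reaction the estimate, the median of the other members, is 35.9 kcal/mol. Calculated, the barrier is 35.8 kcal/mol. Among the card's barriers this one lies inside the span that holds eight of ten. At 0.1 kcal/mol too high, the estimate's miss is smaller than the card's mean error of 1.3 kcal/mol. At the saddle point, C4-C9: between 2.31 Å and 2.43 Å in eight of ten of the card's reactions, 2.38 Å by the card's estimate, 2.37 Å in the calculation; O5-C8: between 1.87 Å and 1.97 Å in eight of ten of the card's reactions, 1.94 Å by the card's estimate, 1.94 Å in the calculation. As judged by how far its bonds have changed, the saddle point is central.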